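`[H]/N=[C:1](C)\[C:6](C)=[C:4](\O)[O:3]C`

Which bonds have to be made and broken at C1, O3, C4 and C6 in this reaction: `[H]/N=[C:1](C)\[C:6](C)=[C:4](\O)[O:3]C>>[H]/N=[C:1](/C)[O:3]C.C[C:6]#[C:4]O`? Sorted by what happens to the bonds, this step stands with steps that start from one molecule, from a public data set, recomputed at one level, in which likewise a carbon-oxygen bond forms, a carbon-carbon bond breaks, a carbon-oxygen bond breaks and a carbon-carbon double bond becomes a triple bond. In the steps of one class the same bonds change and the same ones share an atom; the members have at most 10 non-hydrogen atoms.

Take the one molecule on the left and read it with me. What do you have? An open chain of three carbons, C1, C6 and C4, with a double bond between C6 and C4. C1 carries a methyl group and a doubly bonded nitrogen, and that nitrogen bears one hydrogen. C6 carries a methyl group of its own. C4 carries a hydroxyl group and the oxygen O3, and O3 in turn bears a methyl group. Which changes do you have to follow? C1-O3 forms, and this new bond joins the methoxy oxygen to the carbon of the imine group. C6-C1 breaks. C4-O3 breaks. C4-C6 rises to a triple bond. Where do the reacting atoms stand at the saddle point? There, C1, O3, C4 and C6 form a ring of four atoms. And what do you find on the right? Two molecules. In one, C1 now bears O3 in place of C6. In the other, the new triple bond links C6 and its methyl group to C4 and its hydroxyl group.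

The two barriers told here count from the minimum at the reactant end of the path; in this class one molecule passes through the saddle point; all at B3LYP-D3(BJ)/def2-SVP, geometries and harmonic frequencies too, as an ideal gas at 298.15 K and 1 atm. Three terms lead from the electronic barrier to the free energy of activation: zero-point energy, thermal enthalpy, and minus the temperature times the entropy, each as a change. The electronic barrier of this step, 92.2 kcal/mol, becomes 89.2 kcal/mol in free energy: the correction amounts to -3.0 kcal/mol. 78 steps counted for the class: a median correction of -3.0 kcal/mol, four in five between -4.5 kcal/mol and -2.0 kcal/mol; this step's correction lies inside that range. To estimate a further step of this class, take 3.0 kcal/mol off its electronic barrier and expect to be within 1.5 kcal/mol, as for at least four in five counted steps. 92.2 kcal/mol less 3.0 kcal/mol leaves 89.2 kcal/mol; computed: 89.2 kcal/mol; the gap, 0.0 kcal/mol, lies inside the margin.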